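Let us start with what the drawing tells us. The first molecule, `Cl[C:8]1=[CH:6]CC[CH:7]=[CH:9]1`, is a six-membered carbon ring holding two double bonds next to each other, C6-C8 and C9-C7, joined through C8-C9. A chlorine sits on C8, which is one of the two inner carbons of that four-carbon unit. The outer carbons, C6 and C7, each carry one hydrogen, and they are tied to each other through the two saturated methylene groups on the other side of the ring. The second molecule, `[CH2:1]=[O:2]`, is as small as a carbonyl compound gets: C1 with two hydrogens, doubly bonded to O2.

Now we look at the product, `Cl[C:8]1=[CH:9][C@H:7]2CC[C@@H:6]1[CH2:1][O:2]2`. Two bonds form: C6-C1 is a new bond between carbons, and C7-O2 is a new bond from carbon to oxygen. C6-C8 drops to a single bond, C9-C7 drops to a single bond, and C1-O2 drops to a single bond, while C8-C9 rises to a double bond. C6 and C7 become the two bridgeheads of a bicyclic ether, and the chlorine ends up on the remaining double bond, still on C8. Note the orientation as drawn: the methylene carbon C1 goes to C6, the outer carbon next to the chlorine-bearing C8, and O2 goes to C7.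

So the step is clear from the structures. What we want next is its height, and here we need a convention before we write any energy on the board: unless something else is named, an energy here is an electronic energy at B3LYP-D3(BJ)/def2-SVP in the gas phase, and a barrier is counted from the separated molecules. The saddle point and the minima on both sides were optimised there, and every other level is a single point on those structures.

How high is the barrier at the level of the geometries, and what energy does the step release? For the climb the optimisation gives a 13.5 kcal/mol barrier in electronic energy above the separated molecules at B3LYP-D3(BJ)/def2-SVP in the gas phase. For the two sides we have a -24.0 kcal/mol reaction energy in electronic energy between the separate, relaxed molecules of the two sides at B3LYP-D3(BJ)/def2-SVP in the gas phase.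

What does the number become at the other levels? We take them by name, one after another. In the calculation, going from B3LYP-D3(BJ)/def2-SVP to B3LYP/6-31G(d)//B3LYP-D3(BJ)/def2-SVP, in electronic energy in the gas phase, raises the barrier, counted from the separated molecules, by 6.0 kcal/mol. Next on the board, going from B3LYP-D3(BJ)/def2-SVP to M06-2X/6-31G(d)//B3LYP-D3(BJ)/def2-SVP, in electronic energy in the gas phase, raises the barrier, counted from the separated molecules, by 2.7 kcal/mol. For the last of them, going from B3LYP-D3(BJ)/def2-SVP to ωB97X-D/6-311+G(d,p)//B3LYP-D3(BJ)/def2-SVP, in electronic energy in the gas phase, raises the barrier, counted from the separated molecules, by 6.0 kcal/mol. Written side by side for this one saddle point, the barrier in electronic energy above the separated molecules in the gas phase, always with the saddle point and the minima on both sides as optimised at B3LYP-D3(BJ)/def2-SVP, comes to 13.5 kcal/mol at B3LYP-D3(BJ)/def2-SVP, 19.5 kcal/mol at B3LYP/6-31G(d), 16.2 kcal/mol at M06-2X/6-31G(d) and 19.6 kcal/mol at ωB97X-D/6-311+G(d,p).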